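`C=C[C:9]#[N+:2][O-:7].C[C:6](C(F)(F)F)=[O:5]`

Two bonds have to be made, C9-O5 and O7-C6, and none has to be broken outright in the reaction as drawn: `C=C[C:9]#[N+:2][O-:7].C[C:6](C(F)(F)F)=[O:5]>>C=C[C:9]1=[N:2][O:7][C@:6](C)(C(F)(F)F)[O:5]1`.

As drawn, from left to right, this step is a 1,3-dipolar cycloaddition of a nitrile oxide to a carbonyl group.

What are the two molecules on the left? One is a nitrile oxide, in which C9 is triple-bonded to N2; N2 carries a formal plus charge, and O7, singly bonded to N2, carries a formal minus charge. The other is a ketone, in which O5 is double-bonded to the carbonyl carbon C6.

What sits at the reacting atoms? A vinyl group stands on C9. A methyl group and a trifluoromethyl group stand on C6.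

What is the molecule on the right? It is one neutral molecule with a ring of five atoms, running C9, N2, O7, C6, O5 and back to C9. The ring holds two oxygens, one nitrogen and two carbons. C6 is a stereocentre, and the drawing gives it one definite configuration.

What becomes of the multiple bonds on the left? C9-N2, triple in the nitrile oxide, is a double bond in the ring. O5-C6 drops to a single bond. N2 and O7 carry no formal charge on the product side.

In this class two molecules become one; both reaction energies are taken between the separate, relaxed molecules of the two sides, the reactant side's energy being taken off the product side's; the geometries, the harmonic frequencies and the energies all come from one level, B3LYP-D3(BJ)/def2-SVP in the gas phase; ideal gases, 1 atm for each species, 298.15 K: so the free energies are defined; the entropy term is the step's change of entropy times minus the temperature, and entropy that is lost gives that term a plus sign.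

In electronic energy the reaction energy is -37.0 kcal/mol, in free energy -18.8 kcal/mol: this step's correction comes to +18.2 kcal/mol.

+15.7 kcal/mol is the entropy term by itself: two freely moving molecules have become one, which trades translation and rotation for vibration; zero-point energy and thermal enthalpy make up the other +2.5 kcal/mol of the correction.

Across all classes, over 30,148 computed steps in which two molecules become one (none larger than 28 non-hydrogen atoms), the corrections have their median at +18.1 kcal/mol; +16.0 kcal/mol to +19.8 kcal/mol holds four in five; a step of an unknown class can go by the rule by the count of molecules: add 18.1 kcal/mol to its electronic reaction energy, with a margin of 2.1 kcal/mol. That count is mostly of cycloadditions, though, and a whole class of any kind can lie outside its margin, often at about 15 kcal/mol.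

+17.4 kcal/mol is the median correction of 75 counted steps of this one class; four in five of them lie from +16.2 kcal/mol to +18.4 kcal/mol; this step lies inside that range.

For a further step of the class: add 17.4 kcal/mol to its electronic reaction energy to obtain the one in free energy; margin 1.2 kcal/mol, and at least four in five of the counted corrections lie that near the median; such a margin covers the correction alone and says nothing of how accurate either reaction energy is.

The rule by the count of molecules, worked on this step, gives -18.9 kcal/mol where the calculation has -18.8 kcal/mol: 0.1 kcal/mol apart, inside that rule's margin of 2.1 kcal/mol.

By the class's rule the estimate is -37.0 kcal/mol plus 17.4 kcal/mol, or -19.6 kcal/mol: a gap of 0.8 kcal/mol to the computed -18.8 kcal/mol, inside that rule's margin of 1.2 kcal/mol; on this step the rule by the count of molecules is the closer of the two.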